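Every bond in this molecule survives the step, and the start and the end are drawn alike. Your question was one line: how hard is it to swing this amide round?

`CC1(C)Cc2c(c(-c3nnc(-c4ccc(C(F)(F)F)cc4)o3)c[c:4]([NH:2][C:1](=[O:3])[C:6](C)(C)C)c2C#CCO)O1`

The moving part is C1-N2. C1 carries O3 and C6, the central carbon of a tert-butyl group, and N2 carries H2 and C4, a carbon of a benzene ring. That ring also holds an alkynyl arm ending in an alcohol beside C4, a fused oxygen ring with a dimethyl carbon, and an oxadiazole bearing a trifluoromethylphenyl group. What happens here is a turn around the carbon-nitrogen bond of an N-aryl amide. In the form it leaves H2 stands on the side of O3, and in the form it reaches C4 does. Both geometries and energies were computed with a neural network potential, OrbMol v2. Before those figures came in, a forecaster worked from the kind of step, the drawing and a short note on the start, and had no number.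

The forecaster read the start as the disfavoured cis-type amide, with H2 on the carbonyl side and the aryl ring beside the bulky tert-butyl group, forced to twist almost perpendicular to the amide plane while the ortho alkynyl arm added further crowding. The end looked like the usual trans-type anilide, with the small hydrogen facing the tert-butyl group, the ring partly conjugated with nitrogen and its unsubstituted ortho hydrogen near O3. The step therefore had to run downhill, by somewhat more than for a small acyl group. The barrier, in this thinking, came from losing the donation of the nitrogen lone pair into the carbonyl, a donation already weakened by the ring competing for that pair and by acyl bulk straining the planar forms. The forecaster took a secondary anilide in the gas phase as a reference and subtracted the strain of the starting isomer, which set its figure for the barrier. At the saddle it pictured nitrogen pyramidalising with the lone pair roughly in the carbonyl plane, and C1-N2 stretching to near a single-bond value, held slightly long by the crowded tert-butyl carbon.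

Now the calculation. OrbMol v2 stands in for ωB97M-V in def2-TZVPD. Your answer starts with the energies. The scale is gas-phase electronic energy, from the starting minimum. The amide has to cross a 9.0 kcal/mol barrier. A single initial conformer lies behind the barrier. The guess for the barrier, 11.0 kcal/mol, turned out 2.0 kcal/mol too high. Counted from the start, the final form is 5.2 kcal/mol lower, and that leaves 14.2 kcal/mol for the reverse step. On the end minus the start the forecaster said -5.0 kcal/mol, which is 0.2 kcal/mol too high.

Follow the turn through the torsions. In the form it leaves the torsion angle O3-C1-N2-H2 is about 5°, at the saddle point 63°, in the form it reaches about 180°. The torsion angle O3-C1-N2-C4 moves from about 160° in the form it leaves to -67° in the transition structure and to about 0° in the form it reaches. At the transition state both groups on N2 lean toward O3, one on each face of the carbonyl plane. C1-N2 is 1.38 Å in the form it leaves, 1.45 Å at the saddle point and 1.37 Å in the form it reaches. For the axis at the saddle point the guess came to 1.44 Å, 0.01 Å too short. The sum of the three bond angles at N2 goes from 354° in the form it leaves to about 340° at the transition state and to 360° in the form it reaches. Just one of the two paths over the top was calculated. C1-O3 measures 1.20 Å at the transition state, against 1.22 Å in the form it leaves and 1.22 Å in the form it reaches. C1-C6 goes from 1.54 Å in the form it leaves to 1.52 Å at the transition state and to 1.54 Å in the form it reaches. C4-N2 turns as well on the way, and a turn about C1-C6 comes with the motion.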